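`C=C(OC)/[CH:7]=[CH:9]\[CH:5]=[CH:8]/[CH3:1]>>C=C(OC)[CH2:7]/[CH:9]=[CH:5]\[CH:8]=[CH2:1]`

`C=C(c1ccc(C(F)(F)F)cc1)/[CH:7]=[CH:9]\[CH:5]=[CH:8]/[CH3:1]>>C=C(c1ccc(C(F)(F)F)cc1)[CH2:7]/[CH:9]=[CH:5]\[CH:8]=[CH2:1]`

Each of the two reactions drawn here, read from left to right, is a [1,5]-sigmatropic hydrogen shift.

The single change: the methoxy member has a methoxy group on the unlabelled alkene carbon, and the 4-(trifluoromethyl)phenyl member has a 4-(trifluoromethyl)phenyl group there. The rest of the two drawings is identical, labels included. Note to self on the chain: each reactant is an open-chain triene. A terminal methylene is double-bonded to the substituted carbon, and that carbon is bonded to C7. Then C7 is double-bonded to C9, C9 single-bonded to C5, C5 double-bonded to C8, and C8 single-bonded to C1, the methyl carbon that holds H1. In the methoxy member, oxygen sits directly on the alkene carbon and carries a methyl group. In the other member, a carbon of a six-membered aromatic ring sits there, with the trifluoromethyl group on the ring carbon opposite. In both members, H1-C1 breaks and H1-C7 forms. C9-C7 drops to a single bond, C8-C5 drops to a single bond, C5-C9 rises to a double bond, and C1-C8 rises to a double bond. The changed group therefore stands next to C7, the atom that gains the bond to H1, and on a carbon that carries no label. Its double bond to the terminal methylene is drawn the same on both sides. Each product has a diene running from C1 to C9, linked through C7, now a methylene carbon, to the substituted alkene.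

Electronic energy and the gas phase hold for every barrier here; the energies at both levels rest on the geometries optimised at B3LYP-D3(BJ)/def2-SVP; either member's barrier starts from the reactant at its lowest located minimum; which barrier is the lower is said only for gaps over 1.0 kcal/mol.

At B3LYP-D3(BJ)/def2-SVP, the methoxy member has a barrier of 39.2 kcal/mol and the 4-(trifluoromethyl)phenyl member one of 37.9 kcal/mol; between the two lies a gap of 1.3 kcal/mol, the 4-(trifluoromethyl)phenyl member being the lower.

The barriers at ωB97M-V/def2-TZVP are 39.9 kcal/mol for the methoxy member and 40.0 kcal/mol for the 4-(trifluoromethyl)phenyl member: the two lie 0.1 kcal/mol apart, too close to call.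

The change from B3LYP-D3(BJ)/def2-SVP to ωB97M-V/def2-TZVP moves the methoxy member's barrier by +0.7 kcal/mol and the 4-(trifluoromethyl)phenyl member's by +2.1 kcal/mol; the 4-(trifluoromethyl)phenyl member's barrier less the methoxy member's makes a gap of -1.3 kcal/mol before the change and of +0.1 kcal/mol after, a move of 1.4 kcal/mol.

With 146 pairs of 105 reactions of this class counted, the median size of a barrier's move is 2.5 kcal/mol, that of a gap's move 0.6 kcal/mol; 0.9 kcal/mol or less holds for eight of ten gaps; of the 58 pairs whose gap is called at B3LYP-D3(BJ)/def2-SVP, the order is kept at ωB97M-V/def2-TZVP by 43, turned round by none and too close to call for 15; this pair is one of those counted.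

As for a further pair of this class, the estimate of the gap at ωB97M-V/def2-TZVP is the gap at B3LYP-D3(BJ)/def2-SVP, to within 0.9 kcal/mol in eight cases of ten; the barriers themselves move at least twice as far: 2.5 kcal/mol in the median against 0.6 kcal/mol; how true either level is lies outside these numbers.

Worked on this pair: a move of 1.4 kcal/mol, beyond the 0.9 kcal/mol that eight of ten keep; the order of the two is called at B3LYP-D3(BJ)/def2-SVP and too close to call at ωB97M-V/def2-TZVP.

How often such an estimate holds was counted on some computed cases of the class; for further cases it may hold less often.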